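A: Take the drawn structures: `c1c(Nc2nc(N)nc3c2cc(CCc2ccccn2)[nH]3)cc([C:5]#[CH:1])cc1.c1c(ccc(C[N:8]=[N+:4]=[N-:9])c1)F>>c1(cc2c(Nc3cc(-[c:5]4[n:8](Cc5ccc(cc5)F)[n:4][n:9][cH:1]4)ccc3)nc(nc2[nH]1)N)CCc1ncccc1`. The substrate ends in the alkyne C1-C5, with C5 on the aryl ring and C1 carrying the hydrogen. The fluorobenzyl azide has the chain N8, N4, N9, with N8 on the benzyl carbon.

B: Which bonds must form?

A: C1-N9 forms and C5-N8 forms. The product holds a new five-membered ring. The benzyl group stays on N8, and the aryl ring stays on C5.

A: This is a cycloaddition of an azide to a terminal alkyne that gives the 1,5-triazole.

B: What did the blind forecast make of this?

A: The forecaster was given the structures, the bonds that change, the method and what was asked, but no number. The forecaster reasoned that the barrier would come mainly from bending the azide and the alkyne away from linearity. It judged that neither partner was strongly activated.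

B: And the aryl ring on the alkyne?

A: It thought that conjugation with the aryl group might lower the barrier slightly, and it reasoned that repulsion between the benzyl group and the aryl ring would offset that gain.

B: And the two new bonds?

A: The forecaster reasoned that N8 and C5 both bore substituents, and it thought that repulsion would restrain C5-N8. It expected the unencumbered C1 to come closer to N9.

B: What does the calculation say?

A: The neural network potential OrbMol v2 supplied both energies and geometries. The potential was built to copy ωB97M-V/def2-TZVPD. Geometries and energies both include a correction from a small network taught on like steps at the potential's target DFT level. The measure is gas-phase electronic energy, from the complex of the two partners.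

B: How high is the barrier?

A: The calculation arrives at a barrier that comes to 25.9 kcal/mol. The blind guess of 22.0 kcal/mol for the barrier lay 3.9 kcal/mol too low. Only one starting arrangement and conformer of the partners was followed.

B: What about the energy of the product side?

A: The step comes with a -65.9 kcal/mol reaction energy, from the first minimum to the last.

B: How far have the bonds changed at the transition state?

A: GFN2-xTB supplied the Wiberg bond orders and the charges. The two new bonds appear as C1-N9 with a bond order of 0.29 at the saddle and C5-N8 with a bond order of 0.23.

B: And the bonds inside the two partners?

A: The saddle point also has C1-C5 with a bond order of 2.54, N8-N4 with a bond order of 1.48 and N4-N9 with a bond order of 2.06.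

B: What do the new ring bonds look like in the product?

A: The product has C1-N9 measuring 1.36 Å at the product end of the path and C5-N8 at 1.36 Å at the path's end.

B: Now the lengths at the saddle point.

A: The optimised structure has C1-N9 of length 2.13 Å at the transition state. The guess of 2.12 Å for C1-N9 came out 0.01 Å too short.

B: And the other new bond?

A: Here the saddle point shows C5-N8 at 2.17 Å in the transition structure. The forecast of 2.20 Å for C5-N8 proved 0.03 Å too long.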